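The reaction `COC(=O)C[C:5]#[N+:6][S-:7].CC(=O)[C:8]#[CH:2]>>COC(=O)C[c:5]1[n:6][s:7][c:8](C(C)=O)[cH:2]1` joins two partners, and the groups on or next to its reacting atoms can be read straight from the drawing. In `COC(=O)C[C:5]#[N+:6][S-:7]` a chain of three atoms, C5, N6 and S7, carries a formal positive charge on N6 and a formal negative charge on S7. C5 is joined to N6 by a triple bond, and on its other side it bears a methylene group, which in turn links it to the ester group. That ester group, a methyl ester, stands one carbon away from C5, and none of its atoms is labelled. S7 ends the chain and carries no substituent. In `[CH:2]#[C:8]C(C)=O` the triple bond C2-C8 has two different ends: C2 carries a hydrogen, and C8 carries an acetyl group, whose carbonyl carbon is bonded directly to C8.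

The product `COC(=O)C[c:5]1[cH:2][c:8](C(C)=O)[s:7][n:6]1` is an isothiazole, a five-membered ring of three carbons, one nitrogen and one sulfur. It keeps every atom of both partners, and the nitrogen-sulfur bond stands on both sides of the arrow. Two new bonds close the ring: C5-C2 forms between the carbon end of the chain and the hydrogen-bearing alkyne carbon, and S7-C8 forms between the sulfur end and the acetyl-bearing alkyne carbon. The drawing thus records one of the two ways of pairing the ends of the partners. In the ring, the methylene group with its ester stands on C5, next to N6; the acetyl group stands on C8, next to S7; and the hydrogen stays on C2, between C5 and C8.

Energies are electronic, at B3LYP-D3(BJ)/def2-SVP; the barrier is counted from the complex of the two partners; each number in a solvent rests on single points at the gas-phase geometries and is set against the gas phase; 0.5 kcal/mol or less counts as about the same. For this step the calculation finds a barrier of 11.8 kcal/mol in the gas phase. Acetonitrile raises the barrier by 0.2 kcal/mol in the conductor-like model and raises it by 0.7 kcal/mol in SMD: the first counts as about the same as in the gas phase. Toluene raises the barrier by 0.1 kcal/mol in the conductor-like model and raises it by 0.4 kcal/mol in SMD: both count as about the same as in the gas phase. In the conductor-like model the barrier comes out about the same in acetonitrile and in toluene: 0.1 kcal/mol apart. By charge is meant the IAO charge. The labelled atoms are C5, N6 and S7 of the chain and C2 and C8 of the alkyne: C5-C2 and S7-C8 form at them, and C5-N6 and C2-C8, triple as drawn in the reactants, become ring bonds as drawn in the product. Signs aside, the labelled atoms bear about as much charge at the transition state as at the reactant end of the path. Take 100 steps computed alike whose labelled atoms bear about as much charge, signs aside, at the transition state: acetonitrile in the conductor-like model lowers the barrier in 48 of them, leaves it about the same in 35 and raises it in 17; this step is among the 35 with about the same barrier; in SMD acetonitrile raises this step's barrier.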